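Notes on this step, for later. The reaction as drawn: `COC(=O)[CH:3]=[N+:9]=[N-:2].CC(C)[C:8]#[C:5]C>>COC(=O)[C@@H:3]1[N:9]=[N:2][C:8](C(C)C)=[C:5]1C`. On the left, C3 carries the ester group and one hydrogen and is bonded to N9, with N2 at the end of the chain. N9 bears the formal positive charge and N2 the formal negative one. In the other molecule, C8 carries the isopropyl group and C5 carries a methyl group, and the two carbons share a triple bond. Reading across the arrow, two bonds form: C3-C5 and N2-C8. The ring in the product has five atoms: C3, N9, N2, C8 and C5. C3 keeps its hydrogen and its ester group, and C3-N9 drops to a single bond. The product has no formal charges, and C5 and C8 are joined by a double bond as drawn.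

The step drawn here, read from left to right, is a 1,3-dipolar cycloaddition of a diazo compound to an alkyne.

The saddle point and the minima on both sides were optimised at B3LYP-D3(BJ)/def2-SVP in the gas phase, and every other level below is a single point on those geometries. At the saddle point the reacting atoms form a ring of five atoms. Two questions stay open. How high is the barrier at the level of the geometry? And what number does each other level give for this one saddle point?

To begin, unless something else is named, an energy here is an electronic energy at B3LYP-D3(BJ)/def2-SVP in the gas phase and a barrier is counted from the separated molecules. The calculation gives a barrier of 16.5 kcal/mol in electronic energy above the separated molecules at B3LYP-D3(BJ)/def2-SVP in the gas phase. The step as a whole comes with a -46.0 kcal/mol reaction energy in electronic energy between the separate, relaxed molecules of the two sides at B3LYP-D3(BJ)/def2-SVP in the gas phase.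

What does PBE0-D3(BJ)/def2-SVP give on those geometries? For the climb there is a barrier of 16.2 kcal/mol in electronic energy above the separated molecules at PBE0-D3(BJ)/def2-SVP//B3LYP-D3(BJ)/def2-SVP in the gas phase. Beside it stands a -54.2 kcal/mol reaction energy in electronic energy between the separate, relaxed molecules of the two sides at PBE0-D3(BJ)/def2-SVP//B3LYP-D3(BJ)/def2-SVP in the gas phase. With B3LYP-D3(BJ)/def2-SVP as the reference, PBE0-D3(BJ)/def2-SVP//B3LYP-D3(BJ)/def2-SVP moves the barrier, counted from the separated molecules, by no more than 0.3 kcal/mol, in electronic energy in the gas phase: the two values count as about the same.

And with that functional kept and the basis set swapped, what comes out? Here, on the same geometries, the calculation yields a barrier of 18.9 kcal/mol in electronic energy above the separated molecules at PBE0-D3(BJ)/def2-TZVP//B3LYP-D3(BJ)/def2-SVP in the gas phase. For the whole step there is a -50.1 kcal/mol reaction energy in electronic energy between the separate, relaxed molecules of the two sides at PBE0-D3(BJ)/def2-TZVP//B3LYP-D3(BJ)/def2-SVP in the gas phase. With B3LYP-D3(BJ)/def2-SVP as the reference, PBE0-D3(BJ)/def2-TZVP//B3LYP-D3(BJ)/def2-SVP gives a barrier, counted from the separated molecules, that is 2.4 kcal/mol higher, in electronic energy in the gas phase.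

On the same geometries, the remaining level, with another functional and another basis set, yields a barrier of 21.0 kcal/mol in electronic energy above the separated molecules at M06-2X/6-311+G(d,p)//B3LYP-D3(BJ)/def2-SVP in the gas phase. The two sides of the step are then separated by a -45.7 kcal/mol reaction energy in electronic energy between the separate, relaxed molecules of the two sides at M06-2X/6-311+G(d,p)//B3LYP-D3(BJ)/def2-SVP in the gas phase. With B3LYP-D3(BJ)/def2-SVP as the reference, M06-2X/6-311+G(d,p)//B3LYP-D3(BJ)/def2-SVP gives a barrier, counted from the separated molecules, that is 4.5 kcal/mol higher, in electronic energy in the gas phase.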